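Let us start with what stands on the board. The diene is `F[C:1]([CH:4]=[CH2:8])=[CH2:6]`: a fluorine sits on the inner carbon C1, the methylene end C6 is right next to it, and the other methylene end, C8, hangs on C4, which bears only hydrogen. The dienophile is `N#C/[CH:3]=[CH:2]/Cl`: the cyano group sits on C3, the chlorine on C2, and the two are drawn trans across the double bond.

Two bonds form in every case, one from each methylene end of the diene to one carbon of the dienophile, and the reacting atoms make a ring of six atoms at the transition state. The fork lies in who meets whom. In the meta pairing, C8-C2 forms and C6-C3 forms, which gives `N#C[C@H:3]1[CH2:6][C:1](F)=[CH:4][CH2:8][C@@H:2]1Cl` on the endo meta path and `N#C[C@@H:3]1[CH2:6][C:1](F)=[CH:4][CH2:8][C@H:2]1Cl` on the exo meta path. These two drawings are mirror images, and each path gives both enantiomers. In the para pairing, C8-C3 forms and C6-C2 forms, which gives `N#C[C@H]1CC=C(F)C[C@@H]1Cl` on both the endo para and the exo para path. Each pairing comes in an endo and an exo shape, so we have four paths from one pair of molecules.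

What would one say from the drawing alone? The forecaster reasoned that the fluorine on C1 would push electron density onto its neighbour C6. It reasoned that the cyano group would pull hardest on C2, the carbon beta to it. The pairing of C6 with C2 and of C8 with C3 was expected to be the good match, and the meta pairing should then lie above it in both shapes. Within each pairing the forecaster argued that the endo shape would gain from an attraction between the cyano group and the diene framework, and that this effect would be the smaller of the two.

Before any energy goes on the board we fix the convention: energies are given in electronic energy at ωB97M-V/def2-TZVP//B3LYP-D3(BJ)/def2-SVP in the gas phase, unless something else is named, and a barrier is counted from the separated molecules. On the order of the four barriers, the blind forecast that the barriers would rise in the order the endo para path, the exo para path, the endo meta path and the exo meta path does not hold: in rising order of the barrier in electronic energy above the separated molecules at ωB97M-V/def2-TZVP//B3LYP-D3(BJ)/def2-SVP in the gas phase: the exo para path, 20.7 kcal/mol; the endo para path, 21.8 kcal/mol, and the exo meta path, 22.0 kcal/mol, and the endo meta path, 22.2 kcal/mol, about the same.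

Now the top of that list. Between the two para shapes, the barrier in electronic energy above the separated molecules at ωB97M-V/def2-TZVP//B3LYP-D3(BJ)/def2-SVP in the gas phase of the endo para path lies 1.1 kcal/mol above that of the exo para path. Across all four paths the calculation gives a range of 1.5 kcal/mol between the lowest and the highest value of the barrier in electronic energy above the separated molecules at ωB97M-V/def2-TZVP//B3LYP-D3(BJ)/def2-SVP in the gas phase in the series. Of the two rivals, the exo para path is favoured over the endo para path, of the paths computed.

What do the saddle points look like? A word on the measures we use: bond orders are Wiberg bond orders in the IAO basis and charges are IAO charges, at B3LYP-D3(BJ)/def2-SVP. As for their place along the way, the transition state is early in all four paths.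

We take the paths one by one, beginning with the forming bonds of endo meta: C8-C2 stands at 37% of its change in bond order at the transition state of the endo meta path, and C6-C3 stands at 33% of its change in bond order. The computed verdict on this pair is that at the transition state of the endo meta path, C8-C2 and C6-C3 are about equally far along. For exo meta, C8-C2 stands at 41% of its change in bond order at the transition state of the exo meta path, and C6-C3 stands at 31% of its change in bond order. For endo para, C8-C3 stands at 30% of its change in bond order at the transition state of the endo para path, and C6-C2 stands at 40% of its change in bond order. For exo para, C8-C3 stands at 28% of its change in bond order at the transition state of the exo para path, and C6-C2 stands at 42% of its change in bond order.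

The charges on the two dienophile carbons can be set side by side across the paths. The endo meta saddle point carries -0.14 e on C2 at the transition state of the endo meta path and -0.18 e on C3. The exo para saddle point carries -0.10 e on C2 at the transition state of the exo para path and -0.22 e on C3.

One question is left for the board: how do the four products compare in energy? The calculation lists them in rising order of the reaction energy in electronic energy between the separate, relaxed molecules of the two sides at ωB97M-V/def2-TZVP//B3LYP-D3(BJ)/def2-SVP in the gas phase: the endo para path, -48.8 kcal/mol, and the exo para path, -48.8 kcal/mol, and the endo meta path, -48.7 kcal/mol, and the exo meta path, -48.7 kcal/mol, about the same.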